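As drawn in `C[Si](C)(C)/[C:7](=[C:6](\C)[N-:4][N+:1]#[C:3]C)[CH3:10]>>C[Si](C)(C)[C:7](/[C:6](C)=[N:4]\[N:1]=[CH:3]\C)=[CH2:10]`, the nitrile carbon C3 bears a methyl group, and the methyl carbon C10, which carries H10, is attached to C7 beside a trimethylsilyl group. The step drawn here, read from left to right, is a [1,6] shift of hydrogen from a methyl group, cis to the dipole on the far carbon of the vinyl group, to the nitrile carbon of an N-vinyl nitrile imine, giving an azine. This shift is one of two rival steps of this nitrile imine, and this calculation does not show it to beat the other, ring closure to a 4H-pyrazole. The reactant is a nitrile imine: C3 is triply bonded to N1, which carries the formal positive charge, and N1 is singly bonded to N4, which carries the formal negative charge. N4 is attached to C6, which bears a methyl group and is double-bonded to C7. The H10-C10 bond breaks and the H10-C3 bond forms. C10-C7 rises to a double bond, C7-C6 drops to a single bond, C6-N4 rises to a double bond, and the triple bond N1-C3 drops to a double bond. The product `[CH2:10]=[C:7](/[C:6](C)=[N:4]\[N:1]=[CH:3]\C)[Si](C)(C)C` is a neutral azine: C3 now bears the former H10 beside its methyl group, and C10 is a methylene end. Electronic energies in the gas phase, barriers from the reactant at its lowest located minimum; both levels on geometries from B3LYP-D3(BJ)/def2-SVP. 25.9 kcal/mol at M06-2X/def2-TZVP, 23.9 kcal/mol at ωB97M-V/def2-TZVP: this step's barrier moves by -2.0 kcal/mol between the two. In its class 99 steps are computed alike, median move -1.9 kcal/mol; eight of ten moves range from -3.8 kcal/mol to -1.4 kcal/mol: this step lies inside that span. The class's median added to the barrier at M06-2X/def2-TZVP estimates the barrier at ωB97M-V/def2-TZVP for a next step computed alike, 1.9 kcal/mol being the allowance: eight of ten or more of the counted steps lay inside. Left as it stands, this step's 25.9 kcal/mol at M06-2X/def2-TZVP lies 2.0 kcal/mol from its barrier at ωB97M-V/def2-TZVP; after the median is added the sum, 24.0 kcal/mol, stands 0.1 kcal/mol away, within the allowance. None of the 99 steps counted is this step.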